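`C[CH2:3][C:7][N:4](C)C`

H3-C7 has to form and H3-C3 has to break. The reaction as drawn is `C[CH2:3][C:7][N:4](C)C>>C/[CH:3]=[CH:7]/[N:4](C)C`. The step drawn here, read from left to right, is a 1,2-shift of hydrogen in a singlet carbene.

Reading the left side: C7 carries just two bonds, one to C3 and one to N4, and it has no hydrogen on it. N4 bears two methyl groups besides C7. C3 bears a methyl group, C7, H3 and a second hydrogen. On the right side the former H3 is bonded to C7, so H3 has moved from C3 to its neighbour. C3 and C7 are drawn with a double bond there, so C3-C7 rises to a double bond in the same step. Both sides have the same six heavy atoms, five carbons and one nitrogen, joined in the same sequence. Counting neighbours: C3 goes from four to three, C7 goes from two to three, and N4 has three on both sides. H3 is the one atom that changes its partner. The drawings leave two things open, the place of the transition state and its height, and I'll ask each where the path reaches it.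

Conventions, for later me: the level is B3LYP-D3(BJ)/def2-SVP in the gas phase and the energies are given in electronic energy, unless something else is named; a barrier is counted from the minimum at the reactant end of the path. For the bonds, the bond orders are of Wiberg's kind, in the IAO basis and the charges are IAO charges. The path runs in one stage.

Where on the path does the transition state lie? The transition state comes at 57% of the stretch of the path in which the bonds change. Judged by how far the bond changes have come, the transition state is central. At the saddle point the atom to watch is H3, with its bonds to C3 and C7: 57% into the stretch of the path in which the bonds change, the electronic energy at B3LYP-D3(BJ)/def2-SVP in the gas phase stands at 28.2 kcal/mol above the minimum at the reactant end of the path; H3-C7 is 1.29 Å long (bond order 0.50), H3-C3 is 1.36 Å long (0.42).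

How high is that climb? The calculation gives a barrier in electronic energy above the minimum at the reactant end of the path at B3LYP-D3(BJ)/def2-SVP in the gas phase that comes to 28.2 kcal/mol. Beside it stands a barrier in electronic energy above the minimum at the reactant end of the path at ωB97M-V/def2-TZVP//B3LYP-D3(BJ)/def2-SVP in the gas phase that comes to 30.5 kcal/mol.

Then H3 again, with its bonds to C3 and C7: 97% into the stretch of the path in which the bonds change, the electronic energy at B3LYP-D3(BJ)/def2-SVP in the gas phase stands at 4.2 kcal/mol above the minimum at the reactant end of the path; H3-C7 is 1.13 Å long (bond order 0.88), H3-C3 is 1.76 Å long (0.05).

The point at 97% of that stretch is not the path's end: its energy stands 39.3 kcal/mol above the minimum at the product end of the path. The step as a whole has a reaction energy of -35.1 kcal/mol in electronic energy between the minima at the two ends of the path at B3LYP-D3(BJ)/def2-SVP in the gas phase.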